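A: Look at the reactant `C[C:6]([CH2:4][NH2:1])(OO)[C:5](=O)O` as drawn. C6 is a quaternary carbon. It carries a methyl group, a hydroperoxy group, the carboxylic acid carbon C5 and the methylene carbon C4. C4 in turn bears the primary amine nitrogen N1.

B: And the products?

A: They are `[NH2:1][C:5](=O)O` and `[CH2:4]=[C:6](C)OO`. The nitrogen ends up on the acid carbon, so C5-N1 forms. C6-C5 breaks and C4-N1 breaks. C6-C4 rises to a double bond. The reacting atoms N1, C4, C6 and C5 make a ring of four atoms at the transition state.

B: What would one expect from the structures alone?

A: The forecaster pictured the nitrogen lone pair attacking the carbonyl carbon at the outset. It reasoned that the arrangement made in this way would then collapse. The forecaster thought that C6-C5 should loosen before C4-N1 because the electrons of the new double bond come from C6-C5. The forecaster concluded that the path would pass one transition state in two recognizable stages, addition and then fragmentation.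

B: And the position of the saddle point, and its height?

A: The forecaster judged that the transition state would be central since all the forming and breaking bonds should be partly developed there. The forecaster argued that C6 should be a poor leaving carbanion and that an alkylamine nitrogen should be a poor leaving group from a saturated carbon. It reasoned that a four-centre fragmentation with no ionic help would be costly in the gas phase.

B: Then let us walk the path. Conventions, please.

A: For the energies, barriers are counted from the minimum at the reactant end of the path; unless something else is named they are given in electronic energy, in the gas phase, at B3LYP-D3(BJ)/def2-SVP. For the bonds, by bond order is meant the Wiberg bond order in the IAO basis, by charge the IAO charge.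

B: Take a point in the middle of the stretch and look at all three bonds of the ring that form or break.

A: In the calculation, at 49% of the stretch of the path in which the bonds change the electronic energy at B3LYP-D3(BJ)/def2-SVP in the gas phase is 49.3 kcal/mol above the minimum at the reactant end of the path, with C5-N1 at 1.58 Å (bond order 0.72), C6-C5 at 1.70 Å (0.75), C4-N1 at 1.78 Å (0.82).

B: Where does the top come?

A: On that, the transition state comes at 67% of the stretch of the path in which the bonds change. The climb comes out as a barrier of 65.2 kcal/mol in electronic energy above the minimum at the reactant end of the path at B3LYP-D3(BJ)/def2-SVP in the gas phase. A second functional on the same geometry gives a barrier of 69.2 kcal/mol in electronic energy above the minimum at the reactant end of the path at ωB97M-V/def2-TZVP//B3LYP-D3(BJ)/def2-SVP in the gas phase.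

B: How does the height stand against the estimate?

A: The blind forecast of 55.0 kcal/mol for the barrier in electronic energy above the minimum at the reactant end of the path at B3LYP-D3(BJ)/def2-SVP in the gas phase was 10.2 kcal/mol too low.

B: And the location?

A: On the character of the saddle point, the blind forecast that the transition state would be central holds: judged by how far the bond changes have come, the transition state is central.

B: Now the sequence. What of the new bond to nitrogen and the two bonds that go?

A: The computed bond orders say that along the path C6-C5 lags behind C5-N1, and that along the path C5-N1 changes before C4-N1.

B: What about the two breaking bonds relative to each other?

A: Between those two, the blind forecast that C6-C5 would change before C4-N1 along the path gets no firm call, as the numbers point both ways: in the middle of the stretch C6-C5 has the lower bond order, but C4-N1 is the longer bond.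

B: Does the path fall into separate parts?

A: As to its shape, the forecast that the path would run in two stages does not hold: along the path the bonds change in one stage.

B: Finish with the product end. What is left of the ring there?

A: Close to the end of the stretch, at 98% of the stretch of the path in which the bonds change the electronic energy at B3LYP-D3(BJ)/def2-SVP in the gas phase is 31.0 kcal/mol above the minimum at the reactant end of the path, with C5-N1 at 1.40 Å (bond order 1.09), C6-C5 at 2.44 Å (0.03), C4-N1 at 2.37 Å (0.02).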